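Which bonds have to be made and changed when the two molecules of `CCC[C:3]#[N+:7][S-:5].C1CC1[CH:6]=[CH2:8]>>CCC[C:3]1=[N:7][S:5][CH2:8][C@H:6]1C1CC1` combine, and what does each reacting atom carry in the product? The step drawn here, read from left to right, is a 1,3-dipolar cycloaddition of a nitrile sulfide to an alkene.

The bonds to be made are C3-C6 and S5-C8, and the bonds that change in order are C3-N7 and C6-C8. The nitrile sulfide holds its reacting atoms in a chain, C3, N7 and S5 in a row. C3 carries an unbranched propyl group and is drawn with a triple bond to N7. N7 bears the formal positive charge. S5, at the end of the chain, bears the formal negative charge and is bonded to N7 alone.

The alkene has two carbons joined by a double bond. C6 carries one hydrogen and a cyclopropyl group, a ring of three carbons that stands unchanged in the drawn product. C8 is the unsubstituted methylene end.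

The two ends of the chain, C3 and S5, take up the new bonds, and N7 in the middle takes up none. C3-C6 forms between the propyl-bearing carbon and the substituted alkene carbon, and S5-C8 forms between the sulfur and the methylene end. C3-N7 drops to a double bond, and C6-C8 drops to a single bond.

What is new in the product is a five-membered ring of C3, N7, S5, C8 and C6, in which the formal charges of the nitrile sulfide are gone. C3 now bears the propyl group, a double bond to N7 and a bond to C6. S5 is a ring sulfur between N7 and C8, C8 is a ring methylene, and C6 is a stereocentre bearing its hydrogen and the cyclopropyl group.

B3LYP-D3(BJ)/def2-SVP, gas phase, for energies, geometries and harmonic frequencies alike; in this class two molecules meet at the saddle point, and both barriers count from the separated molecules. Added here is the change in zero-point energy, the energy that a molecule's vibrations keep even at absolute zero. This reaction's barrier: 6.7 kcal/mol in electronic energy, 7.4 kcal/mol with zero-point energy; the correction is +0.7 kcal/mol. 491 reactions counted for the class: a median correction of +1.0 kcal/mol, four in five between +0.7 kcal/mol and +1.3 kcal/mol. For a further reaction of the class: its electronic barrier plus 1.0 kcal/mol, margin 0.3 kcal/mol: enough in at least four of five counted reactions. This reaction's own sum, 7.7 kcal/mol, misses the computed 7.4 kcal/mol by 0.3 kcal/mol: inside the margin.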